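Which bonds have to be made and broken here? Take the step as drawn, `CC[C:5]1=[CH:1][C:8](=O)[C@@H:2]1[Si](C)(C)C>>CC/[C:5]([CH:1]=[C:8]=O)=[CH:2]\[Si](C)(C)C`, and go through it atom by atom. The ring in the reactant has four members: C5, C1, C8 and C2. C8 carries the carbonyl oxygen, C5 the ethyl group and C2 the trimethylsilyl group. C8-C2 breaks and the ring opens. C8-C1 rises to a double bond, C5-C2 rises to a double bond, and C1-C5 drops to a single bond. So the open chain has C8 doubly bonded to both C1 and oxygen. As drawn, from left to right, this step is an electrocyclic ring opening of a cyclobutenone to a vinylketene.

Where was the saddle point found? The saddle point and the minima on both sides were optimised at B3LYP-D3(BJ)/def2-SVP, and every other level you meet today is a single point on those geometries. Now ask yourself: how high does each level put the barrier? How far does the number differ from one level to the next? And what does each level give for the reaction energy?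

One convention first: unless something else is named, an energy here is an electronic energy at B3LYP-D3(BJ)/def2-SVP in the gas phase, and a barrier is counted from the reactant at its lowest located minimum. Start with the level of the geometry itself, where the calculation finds a barrier in electronic energy above the reactant at its lowest located minimum at B3LYP-D3(BJ)/def2-SVP in the gas phase that comes to 25.9 kcal/mol. Remove the dispersion term and you get a barrier in electronic energy above the reactant at its lowest located minimum at B3LYP/def2-SVP//B3LYP-D3(BJ)/def2-SVP in the gas phase that comes to 26.1 kcal/mol. Keep the dispersion term and change the basis set, and you have a barrier in electronic energy above the reactant at its lowest located minimum at B3LYP-D3(BJ)/def2-TZVP//B3LYP-D3(BJ)/def2-SVP in the gas phase that comes to 24.1 kcal/mol. Which number comes with a second functional on that basis set? It is a barrier in electronic energy above the reactant at its lowest located minimum at ωB97M-V/def2-TZVP//B3LYP-D3(BJ)/def2-SVP in the gas phase that comes to 28.9 kcal/mol. And with a third functional on the basis set you began with? There you have a barrier in electronic energy above the reactant at its lowest located minimum at ωB97X-D/def2-SVP//B3LYP-D3(BJ)/def2-SVP in the gas phase that comes to 31.3 kcal/mol.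

Now the reaction energies, in the same order of levels. The level of the geometry comes first, with a reaction energy of -0.1 kcal/mol in electronic energy between the separate, relaxed molecules of the two sides at B3LYP-D3(BJ)/def2-SVP in the gas phase. Remove the dispersion term and you get a reaction energy of 0.2 kcal/mol in electronic energy between the separate, relaxed molecules of the two sides at B3LYP/def2-SVP//B3LYP-D3(BJ)/def2-SVP in the gas phase. The change of basis set gives a reaction energy of -2.9 kcal/mol in electronic energy between the separate, relaxed molecules of the two sides at B3LYP-D3(BJ)/def2-TZVP//B3LYP-D3(BJ)/def2-SVP in the gas phase. The second functional gives a reaction energy of 1.7 kcal/mol in electronic energy between the separate, relaxed molecules of the two sides at ωB97M-V/def2-TZVP//B3LYP-D3(BJ)/def2-SVP in the gas phase, and the third gives a reaction energy of 5.1 kcal/mol in electronic energy between the separate, relaxed molecules of the two sides at ωB97X-D/def2-SVP//B3LYP-D3(BJ)/def2-SVP in the gas phase.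

Now put each level beside the level of the geometry, barrier by barrier. What about the dispersion term? At B3LYP-D3(BJ)/def2-SVP, in electronic energy, the D3(BJ) dispersion term moves the barrier, counted from the reactant at its lowest located minimum, by 0.2 kcal/mol, which counts as about the same. And the change of basis set? Going from B3LYP-D3(BJ)/def2-SVP to B3LYP-D3(BJ)/def2-TZVP//B3LYP-D3(BJ)/def2-SVP, in electronic energy in the gas phase, lowers the barrier, counted from the reactant at its lowest located minimum, by 1.8 kcal/mol. And the second functional on that basis set? Going from B3LYP-D3(BJ)/def2-SVP to ωB97M-V/def2-TZVP//B3LYP-D3(BJ)/def2-SVP, in electronic energy in the gas phase, raises the barrier, counted from the reactant at its lowest located minimum, by 3.0 kcal/mol. And the third functional? Going from B3LYP-D3(BJ)/def2-SVP to ωB97X-D/def2-SVP//B3LYP-D3(BJ)/def2-SVP, in electronic energy in the gas phase, raises the barrier, counted from the reactant at its lowest located minimum, by 5.4 kcal/mol.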